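Shown `C(/c1csc(n1)N)(C(=O)N[C@@H]1[C@H]2SCC(S[c:2]3[n:6]c(n[c:1]([cH:8]3)[O:3][C:5](C)([CH:11]=[CH2:10])C)N)=C(N2C1=O)C(=O)O)=N\O>>[CH2:10]([CH:11]=[C:5](C)C)[C@H:8]1[C:1](=[O:3])N=C(N)[N:6]=[C:2]1SC1=C(N2C([C@H](NC(/C(c3nc(sc3)N)=N\O)=O)[C@H]2SC1)=O)C(O)=O`, the forecaster thought at once of the two methyl groups on C5. The drawing shows a Claisen rearrangement of an allyl aryl ether. As drawn, C5 carries those two methyl groups and the vinyl group, and it is bonded to O3 on ring carbon C1. Ring carbon C8 lies between C1 and C2, and C2 bears the sulfur that links to the large bicyclic part. C10-C8 forms and C5-O3 breaks. In the product O3-C1 rises to a double bond, C11-C5 rises to a double bond, C2-N6 becomes double, C10-C11 drops to a single bond, and C1-C8 and C8-C2 each drop to a single bond.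

The methyl groups should weaken the breaking bond. They should also help carry positive charge on the departing allyl fragment. The forecaster reasoned that the electron-poor ring would be a good leaving group because O3 could take up negative charge. It pictured a saddle point with clear ion-pair character, an allyl cation-like fragment paired with an oxide-like ring fragment. C5-O3 should therefore be strongly stretched at the transition state. The forecaster expected bond breaking to outrun bond making, so C10-C8 should stay long. The forecaster judged C8 a fairly nucleophilic ring carbon, but attack there would cost the ring its aromatic character. The tertiary centre and the good leaving group should bring the barrier down appreciably. The forecaster thought that the gas phase would give little help to charge separation, and the lost aromatic character would keep its price.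

Now the calculated structures, beginning with the bond that breaks. The ether link has C5-O3 at 1.46 Å at the reactant end of the path, against a C5-O3 distance of 2.12 Å at the saddle point. The guess of 2.30 Å for C5-O3 ended up 0.18 Å too long. The new bond has C10-C8 measuring 1.56 Å at the path's product end, set against a C10-C8 distance of 2.24 Å in the transition structure. The guess of 2.50 Å for C10-C8 proved 0.26 Å too long.

The rest of the bonding picture comes from bond orders. GFN2-xTB provided the Wiberg bond orders. The two bonds that form and break show C10-C8 with a bond order of 0.30 in the transition structure and C5-O3 with a bond order of 0.25. Ring carbon C8 carries C1-C8 with a bond order of 1.15 and C8-C2 with a bond order of 1.27 on its two sides. The ring also has O3-C1 with a bond order of 1.45 and C2-N6 with a bond order of 1.52. The allyl chain has C11-C5 with a bond order of 1.36 and C10-C11 with a bond order of 1.53.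

What remains is the energy. The neural network potential OrbMol v2 gave both geometries and energies. Numbers mean gas-phase electronic energy, measured from the minimum at the start of the path. For the whole step the computation gives a 2.6 kcal/mol reaction energy between the two end minima. The climb to the saddle point comes out as a 34.0 kcal/mol barrier. The blind guess of 28.0 kcal/mol for the barrier proved 6.0 kcal/mol too low. The path began from a single starting conformer. The potential approximates ωB97M-V in def2-TZVPD. A fit to DFT on similar steps lowered the energy of the saddle point by three tenths of a kcal/mol.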